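Bonds to make and break, with labels on the reacting atoms: `CC(=O)[N-:5][N+:8](C)=[CH2:7].N#C[CH:3]=[CH2:4]>>CC(=O)[N:5]1[N:8](C)[CH2:7][CH2:4][C@@H:3]1C#N`. The step drawn here, read from left to right, is a 1,3-dipolar cycloaddition of an azomethine imine to an alkene. C7-C4 and N5-C3 are the two bonds that form: C7-C4 joins the two methylene ends, and N5-C3 joins the acetyl-bearing nitrogen to the cyano-bearing carbon. C7-N8 drops to a single bond, and C4-C3 drops to a single bond. Note for later, atom by atom. The azomethine imine is a chain of three atoms: N5, then N8, then C7. N5 carries the formal negative charge and the acetyl group. N8 carries the formal positive charge and a methyl group, and C7 is a methylene end, double-bonded to N8. The alkene is acrylonitrile: C4 is its methylene end, and C3 carries the cyano group and one hydrogen. In the product N5, N8, C7, C4 and C3 make a five-membered ring, and both formal charges are gone. C3 has four different neighbours there, N5, C4, the cyano carbon and a hydrogen, and the drawing fixes its configuration. The transition state of this step is exo, with the cyano group as the reference group. The zero of every barrier is the separated molecules; the barriers told here are electronic energies, all at B3LYP-D3(BJ)/def2-SVP; every structure stays as optimised in the gas phase; a solvent model changes the energy alone. For this step the calculation gives a barrier of 2.9 kcal/mol in the gas phase and of 3.7 kcal/mol in a conductor-like polarizable continuum model of acetonitrile, a shift of +0.8 kcal/mol with the change of medium. Looking at all 221 counted steps of this class, the median of the shifts is +3.0 kcal/mol, and +1.4 kcal/mol to +5.1 kcal/mol is the span of eight in ten; this step is one of the counted; it lies below that span. Should a further step of the class come up, to get the barrier in the conductor-like model of acetonitrile, add 3.0 kcal/mol to the one in the gas phase; the margin on that is 2.1 kcal/mol, the farthest that the span runs from its median; such a margin leaves the continuum model's own error aside; at 2.1 kcal/mol the margin is over half of the median's 3.0 kcal/mol: the rule says which way the barrier shifts rather than how far. Taking this step as the case, 2.9 kcal/mol plus 3.0 kcal/mol is 5.9 kcal/mol; computed in the conductor-like model of acetonitrile, the barrier is 3.7 kcal/mol; the gap, 2.2 kcal/mol, lies outside the margin; with nothing added the gap would be 0.8 kcal/mol: on this step the rule does worse than leaving the barrier as it is.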